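Student: What changes in this fluorinated diene when it rearranges, and how high is its barrier?

Tutor: In `F[C@H:8]([CH2:7][CH:6]=[CH2:2])[CH:5]=[CH2:3]>>F/[CH:8]=[CH:5]/[CH2:3][CH2:2][CH:6]=[CH2:7]`, the reactant carries fluorine and one hydrogen on the stereocentre C8, and that carbon stands between the methylene carbon C7 and the alkene carbon C5. As drawn, from left to right, this step is a Cope rearrangement. Double bonds stand at C2-C6 and C5-C3, with C2 and C3 as methylene ends. The C7-C8 bond breaks and C2-C3 forms. C2-C6 drops to a single bond, and C5-C3 drops to a single bond. C6-C7 rises to a double bond, and C8-C5 rises to a double bond. In the product, the fluorine on C8 stands trans to C3 across the new double bond, and C7 is a methylene end. At the saddle point, the ring of six reacting atoms is a chair.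

Both barriers count from the reactant at its lowest located minimum, at B3LYP-D3(BJ)/def2-SVP in the gas phase, with geometries and harmonic frequencies of that level; in this class one molecule passes through the saddle point. To the electronic barrier is added the change in zero-point energy, the energy that a molecule's vibrations keep even at absolute zero. -0.8 kcal/mol: that is the correction of this step, whose barrier is 34.1 kcal/mol in electronic energy and 33.3 kcal/mol with zero-point energy. Among 506 steps of this class the correction runs from -1.5 kcal/mol to -0.5 kcal/mol in four cases of five, with -1.1 kcal/mol as its median; the step told here lies inside that range. To estimate a further step of this class, take 1.1 kcal/mol off its electronic barrier and expect to be within 0.6 kcal/mol, as for at least four in five counted steps. 34.1 kcal/mol less 1.1 kcal/mol leaves 33.0 kcal/mol; computed: 33.3 kcal/mol; the gap, 0.3 kcal/mol, lies inside the margin.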